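What would you make of these two molecules if you saw only their drawings? The forecaster pictured a cyclic hand-over in which one molecule would give up a hydrogen while its carbon chain attacked the carbonyl group of the other. Before we go through that reasoning, let us fix the names: partner A is `N=[C:2]=[CH:6][CH2:5]N`, which bears H5, C2, C5 and C6, and partner B is `[O:7]=[CH:9]O`, which bears O7 and C9. The whole step, with labels, is `O[CH:9]=[O:7].N=[C:2]=[CH:6][CH2:5]N>>[H]/N=[C:2]([CH:9](O)[OH:7])\[CH:6]=[CH:5]/N`.

Read the drawing with me. C9-C2 forms and O7-H5 forms, while C5-H5 breaks. The carbon-oxygen double bond C9-O7 drops to a single bond. C2-C6 drops to a single bond, and C6-C5 rises to a double bond. H5, C5, C6, C2, C9 and O7 are the atoms that take part.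

Now the forecast. The forecaster reasoned that the amino group on C5 should help the step along, since it would loosen the hold of C5 on H5 and would steady C5 as the hydrogen leaves. It thought, probably mistakenly, that the nitrogen on C2 would feed electron density into the attacking carbon: in a ketenimine that central carbon is electron-poor, and the nitrogen's lone pair enriches C6 instead. On the other side, the forecaster argued that the hydroxyl group on C9 should make the carbonyl group a reluctant target. The forecaster judged that a cyclic transition state with no catalyst would still cost energy, and from these points it guessed its barrier. For the geometry, the forecaster expected H5 to sit roughly midway between C5 and O7. With the carbon-carbon bond expected to be only partly made, the forecaster concluded that the transition state should lie near the middle of the path.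

What does the optimised saddle point look like? The reacting atoms form a ring of six atoms. Take the breaking bond as your starting point. At the outset the calculation has a C5-H5 distance of 1.11 Å at the reactant end of the path, and the saddle point has a C5-H5 distance of 1.32 Å at the transition state. On this stretch: the forecast of 1.35 Å for C5-H5 came out 0.03 Å too long, which counts as a hit. Where has the hydrogen arrived on the oxygen side? The same structure shows an O7-H5 distance of 1.30 Å, on the way to an O7-H5 distance of 0.97 Å at the product end of the path. The blind forecast of 1.25 Å for O7-H5 at the transition state came out 0.05 Å too short, which counts as a hit. The carbon-carbon contact completes the ring with a C9-C2 distance of 2.02 Å.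

Lengths are one measure; how far has each bond changed? A word on the measure comes next: the bond orders are of Wiberg's kind, in the IAO basis and the charges are IAO charges, at B3LYP-D3(BJ)/def2-SVP. By this count C9-C2 has made 45% of its change in bond order at the transition state, and C5-H5 has made 50% of its change in bond order. For the set as a whole, the three forming and breaking bonds have made 46% of their change in bond order on average. As for the place of the saddle point on the path, the blind forecast that the transition state would be central holds: this is a central transition state.

You can also ask what it costs each molecule to take up its shape in that ring. For that you need an energy convention: barriers are counted from the complex of the two partners; unless something else is named they are given in electronic energy, in the gas phase, at ωB97M-V/def2-TZVP//B3LYP-D3(BJ)/def2-SVP. Splitting the saddle point into its two molecules, the computed result is that the 42.8 kcal/mol of electronic energy to distort partner A, the 16.4 kcal/mol of electronic energy to distort partner B and the electronic interaction energy of -22.0 kcal/mol between them add up to the barrier of 37.2 kcal/mol in electronic energy above the separated molecules at B3LYP-D3(BJ)/def2-SVP in the gas phase. Which of the two pays what? Here the electronic distortion energy of partner A at B3LYP-D3(BJ)/def2-SVP in the gas phase, 42.8 kcal/mol, is larger than that of partner B, 16.4 kcal/mol.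

And the end of the path? From complex to product the calculation finds a reaction energy of -5.5 kcal/mol in electronic energy between the minima at the two ends of the path at ωB97M-V/def2-TZVP//B3LYP-D3(BJ)/def2-SVP in the gas phase.

That leaves the question you have been waiting for: how high is the climb? Counted from the complex, the step has a barrier in electronic energy above the complex of the two partners at ωB97M-V/def2-TZVP//B3LYP-D3(BJ)/def2-SVP in the gas phase that comes to 51.1 kcal/mol. Against that number, the blind forecast of 31.0 kcal/mol for the barrier in electronic energy above the complex of the two partners at ωB97M-V/def2-TZVP//B3LYP-D3(BJ)/def2-SVP in the gas phase came out 20.1 kcal/mol too low.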